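`C[N+:9]([B-:1](F)(F)[CH2:7][C:2](c1cccc(C#N)c1)=[CH2:6])=[CH2:8]>>C[N:9]([B:1](F)F)[CH2:8][CH2:6][C:2](c1cccc(C#N)c1)=[CH2:7]`

`C[C:2](=[CH2:6])[CH2:7][B-:1](F)(F)[N+:9](C)=[CH2:8]>>C[C:2]([CH2:6][CH2:8][N:9](C)[B:1](F)F)=[CH2:7]`

Each of the two reactions drawn here, read from left to right, is a transfer of the allyl group from boron to the imine carbon within the adduct of an allylborane with an imine, over a ring of six, giving an aminoborane.

The single change between the two structures is the group on C2: a 3-cyanophenyl group in the 3-cyanophenyl member, a methyl group in the methyl member. The rest of the two drawings is identical. Each starting molecule has a boron, B1, carrying two fluorines and the methylene carbon C7. B1 is also bonded to N9, which carries a methyl group and is double-bonded to the methylene carbon C8. B1 bears the formal negative charge and N9 the positive one. From C7 the chain runs to C2, and C2 is double-bonded to the terminal methylene carbon C6.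

In both members the C6-C8 bond forms and the C7-B1 bond breaks. In the same step, C6-C2 drops to a single bond, C2-C7 rises to a double bond and N9-C8 drops to a single bond. The ring in which this happens is made of B1, C7, C2, C6, C8 and N9. The group that is changed sits on C2, a ring atom that makes no bond to a new partner and parts with none. C2 stands next to both C6 and C7, the carbons that do. Each product is an uncharged aminoborane: N9 holds its methyl group, B1 with its two fluorines, and C8. From C8 the chain runs through C6 to C2, which carries the changed group and the terminal methylene carbon C7.

Which barrier is the lower is said only for gaps over 1.0 kcal/mol; one set of geometries, from B3LYP-D3(BJ)/def2-SVP, serves both kinds of energy, and the harmonic frequencies come from there too; the level B3LYP-D3(BJ)/def2-SVP and the gas phase apply to every barrier here; either member's barrier starts from the reactant at its lowest located minimum; for the free energies every molecule counts as an ideal gas at 1 atm and 298.15 K. In electronic energy one finds a barrier of 4.7 kcal/mol for the 3-cyanophenyl member and of 4.0 kcal/mol for the methyl member: the two lie 0.7 kcal/mol apart, too close to call. For the 3-cyanophenyl member the barrier in free energy is 6.4 kcal/mol, for the methyl member it is 5.2 kcal/mol; the gap is 1.2 kcal/mol, and the lower barrier is the methyl member's. The 3-cyanophenyl member's barrier moves by +1.7 kcal/mol from electronic energy to free energy, the methyl member's by +1.2 kcal/mol; with its sign, as the methyl member's barrier less the 3-cyanophenyl member's, the gap reads -0.7 kcal/mol and then -1.2 kcal/mol: a move of 0.5 kcal/mol. With 182 pairs of 134 reactions of this class counted, a barrier's move has a median size of 1.6 kcal/mol, a gap's move one of 0.3 kcal/mol, and eight of ten gaps move by no more than 0.6 kcal/mol; 117 of the pairs have a gap that is called in electronic energy: in free energy the order is kept in 106 of these, turned round in none and too close to call in 11; this pair is among those counted. When a further pair of the class is taken up, what the gap is in electronic energy serves as the estimate in free energy, and eight of ten stay within 0.6 kcal/mol of that; a barrier by itself moves by 1.6 kcal/mol in the median, at least twice as far as a gap (0.3 kcal/mol); what is counted is what the change of the kind of energy does to a pair's gap, not the error of the harmonic treatment. With 0.5 kcal/mol, the move of this pair's gap lies within the allowance of 0.6 kcal/mol; the order of the two is too close to call in electronic energy and called in free energy, with the methyl member the lower.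

How often such an estimate holds was counted on some computed cases of the class; for further cases it may hold less often.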